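Of the bonds to be made and broken, the drawn reaction `CC[C:9](/[CH:2]=[N:4]/c1c(F)c(F)c(F)c(F)c1F)=[N+:3]=[N-:8]>>CC[c:9]1[cH:2][n:4](-c2c(F)c(F)c(F)c(F)c2F)[n:8][n:3]1` calls for one, N4-N8, which has to be made. As drawn, from left to right, this step is a ring closure of an alpha-diazoimine to a 1,2,3-triazole.

The reactant is an open chain with a diazo group at one end and an imine at the other. C9 is the diazo carbon: it carries an ethyl group, a single bond to C2 and a double bond to N3. N3 is the central diazo nitrogen and bears the formal positive charge. It is doubly bonded to the terminal nitrogen N8, which bears the formal negative charge and has no substituent. C2 carries one hydrogen and is doubly bonded to the imine nitrogen N4. N4 carries a pentafluorophenyl group, whose ring has fluorine on all five other carbons. The two atoms that meet, N8 and N4, are joined in the reactant through the chain N8, N3, C9, C2, N4.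

The new N4-N8 bond closes a five-membered ring of C9, C2, N4, N8 and N3 in the product `CC[c:9]1[cH:2][n:4](-c2c(F)c(F)c(F)c(F)c2F)[n:8][n:3]1`. N4 now bears N8 beside C2 and the pentafluorophenyl group, and N8 lies in the ring between N3 and N4. In a Kekulé drawing of that ring, C2-C9 rises to a double bond, and N4-C2 and C9-N3 each drop to a single bond. The formal charges of the diazo group are gone from the product as drawn.

On geometries from B3LYP-D3(BJ)/def2-SVP throughout: electronic energies in the gas phase, with barriers from the minimum at the reactant end of the path. This step's barrier is 11.4 kcal/mol at M06-2X/def2-TZVP and 9.3 kcal/mol at ωB97M-V/def2-TZVP: it moves by -2.1 kcal/mol. That move has a median of -2.2 kcal/mol in its class (39 steps computed alike) and runs from -2.7 kcal/mol to -2.2 kcal/mol in eight of ten: this step lies over the upper end of that span. An estimate for a next step of the class computed alike: its barrier at M06-2X/def2-TZVP and the class's median on top, 0.5 kcal/mol either way, for the barrier at ωB97M-V/def2-TZVP; eight of ten or more of the counted steps bear that out. By themselves this step's two barriers differ by 2.1 kcal/mol; after the median is added the sum, 9.2 kcal/mol, stands 0.1 kcal/mol away, within the allowance; the allowance is the longer of the span's two sides from the median, so a step beyond the end nearer the median can still lie within the allowance. The 39 steps counted do not include this step.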